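Question: follow the step `O=S(=O)(c1ccccc1)[CH:1]=[N+:5]=[N-:7].N#CC[C:3]#[CH:4]>>N#CC[C:3]1=[CH:4][C@@H:1](S(=O)(=O)c2ccccc2)[N:5]=[N:7]1` along its path from the reactant end to the product end, and state how high its barrier stands and where its transition state lies.

Five atoms make up the ring in which the bonds change: C1, N5 and N7 of the diazo compound `[N-:7]=[N+:5]=[CH:1]S(=O)(=O)c1ccccc1`, and C3 and C4 of the alkyne `[CH:4]#[C:3]CC#N`. In the diazo compound C1 carries one hydrogen and the phenylsulfonyl group, and the chain runs on from C1 through N5 to the terminal N7; as drawn, N5 bears the positive formal charge and N7 the negative one. In the alkyne C4 is the terminal carbon with its hydrogen, and C3 carries the cyanomethyl group. Two bonds form, C1-C4 and N7-C3. C1-N5 drops to a single bond, and C4-C3, drawn triple in the alkyne, is drawn double in the product `N#CC[C:3]1=[CH:4][C@@H:1](S(=O)(=O)c2ccccc2)[N:5]=[N:7]1`. That product holds a ring of five atoms and no formal charges. C1 there has four single bonds, to hydrogen, to sulfur, to N5 and to C4. C3 keeps the cyanomethyl group and has N7 as a new neighbour. The phenyl ring, the sulfonyl oxygens and the cyano group are drawn alike on both sides. As drawn, from left to right, this step is a 1,3-dipolar cycloaddition of a diazo compound to an alkyne.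

Energies are given in electronic energy at B3LYP-D3(BJ)/def2-SVP in the gas phase, unless something else is named, and a barrier is counted from the complex of the two partners. The bond orders are of Wiberg's kind, in the IAO basis and the charges are IAO charges.

The pairs to look at are C1 with C4 and N7 with C3. 26% into the stretch of the path in which the bonds change, the electronic energy at B3LYP-D3(BJ)/def2-SVP in the gas phase stands at 18.2 kcal/mol above the complex of the two partners; C1-C4 is 2.26 Å long (bond order 0.26), N7-C3 is 2.40 Å long (0.19).

Where does the transition state lie? The transition state lies at 30% of the stretch of the path in which the bonds change. Judged by how far the bond changes have come, the transition state is early.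

How high does it stand? The step has a barrier in electronic energy above the complex of the two partners at B3LYP-D3(BJ)/def2-SVP in the gas phase that comes to 18.3 kcal/mol. Beside it stands a barrier in electronic energy above the complex of the two partners at ωB97M-V/def2-TZVP//B3LYP-D3(BJ)/def2-SVP in the gas phase that comes to 21.5 kcal/mol.

Then the eye goes back to C1-C4 and N7-C3. 76% into the stretch of the path in which the bonds change, the electronic energy at B3LYP-D3(BJ)/def2-SVP in the gas phase stands at 18.3 kcal/mol below the complex of the two partners; C1-C4 is 1.65 Å long (bond order 0.93), N7-C3 is 1.86 Å long (0.77). The point at 76% of that stretch is not the path's end: its energy stands 32.3 kcal/mol above the minimum at the product end of the path. The calculation gives a reaction energy of -50.6 kcal/mol in electronic energy between the minima at the two ends of the path at B3LYP-D3(BJ)/def2-SVP in the gas phase.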